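`COC(=O)[N-:7]/[N+:8](C)=[N:5]/C.C[C:4]#[C:9]CC#N`

Two bonds have to be made, N5-C9 and N7-C4, in the step `COC(=O)[N-:7]/[N+:8](C)=[N:5]/C.C[C:4]#[C:9]CC#N>>COC(=O)[N:7]1[N:8](C)[N:5](C)[C:9](CC#N)=[C:4]1C`. Nothing drawn breaks outright: N5-N8 drops to a single bond, and C9-C4 passes from a triple to a double bond. As drawn, from left to right, this step is a 1,3-dipolar cycloaddition of an azimine to an alkyne.

On the left, N7 carries the ester group and a formal negative charge, N8 carries a methyl group and a formal positive charge, and N5 carries the other methyl group. In the alkyne, C4 bears a methyl group and C9 the cyanomethyl group. On the right these five atoms stand in a five-membered ring, with N5 joined to C9 and N7 joined to C4.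

The saddle point and the minima on both sides were optimised at B3LYP-D3(BJ)/def2-SVP in gas phase; every other level discussed here is a single point on those structures. Three questions are open. How high is the barrier at the level of the geometry? What do the other levels give for this same saddle point? How far does each of them stand from the geometry's own level? What follows is electronic energy at B3LYP-D3(BJ)/def2-SVP in the gas phase wherever nothing else is named, with each barrier counted from the separated molecules.

The level of the geometry itself arrives at a barrier in electronic energy above the separated molecules at B3LYP-D3(BJ)/def2-SVP in the gas phase that comes to 6.5 kcal/mol. The next single point yields a barrier in electronic energy above the separated molecules at B3LYP-D3(BJ)/def2-TZVP//B3LYP-D3(BJ)/def2-SVP in the gas phase that comes to 12.4 kcal/mol. A further pair of single points opens with a barrier in electronic energy above the separated molecules at PBE0-D3(BJ)/def2-SVP//B3LYP-D3(BJ)/def2-SVP in the gas phase that comes to 6.0 kcal/mol. Its partner shows a barrier in electronic energy above the separated molecules at PBE0-D3(BJ)/def2-TZVP//B3LYP-D3(BJ)/def2-SVP in the gas phase that comes to 11.3 kcal/mol. The remaining pair opens with a barrier in electronic energy above the separated molecules at ωB97X-D/def2-SVP//B3LYP-D3(BJ)/def2-SVP in the gas phase that comes to 10.0 kcal/mol. Its partner shows a barrier in electronic energy above the separated molecules at ωB97X-D/6-311+G(d,p)//B3LYP-D3(BJ)/def2-SVP in the gas phase that comes to 13.0 kcal/mol.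

Now the reaction energies, taken in the same order. The computed values begin with a reaction energy in electronic energy between the separate, relaxed molecules of the two sides at B3LYP-D3(BJ)/def2-SVP in the gas phase that comes to -66.5 kcal/mol. Next stands a reaction energy in electronic energy between the separate, relaxed molecules of the two sides at B3LYP-D3(BJ)/def2-TZVP//B3LYP-D3(BJ)/def2-SVP in the gas phase that comes to -56.4 kcal/mol. The second pair consists of a reaction energy in electronic energy between the separate, relaxed molecules of the two sides at PBE0-D3(BJ)/def2-SVP//B3LYP-D3(BJ)/def2-SVP in the gas phase that comes to -74.5 kcal/mol and a reaction energy in electronic energy between the separate, relaxed molecules of the two sides at PBE0-D3(BJ)/def2-TZVP//B3LYP-D3(BJ)/def2-SVP in the gas phase that comes to -65.4 kcal/mol. The third pair consists of a reaction energy in electronic energy between the separate, relaxed molecules of the two sides at ωB97X-D/def2-SVP//B3LYP-D3(BJ)/def2-SVP in the gas phase that comes to -73.4 kcal/mol and a reaction energy in electronic energy between the separate, relaxed molecules of the two sides at ωB97X-D/6-311+G(d,p)//B3LYP-D3(BJ)/def2-SVP in the gas phase that comes to -65.8 kcal/mol.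

That leaves the distance of each barrier from the geometry's own level. In electronic energy in the gas phase, the change from B3LYP-D3(BJ)/def2-SVP to B3LYP-D3(BJ)/def2-TZVP//B3LYP-D3(BJ)/def2-SVP raises the barrier, counted from the separated molecules, by 5.9 kcal/mol. Next, in electronic energy in the gas phase, the change from B3LYP-D3(BJ)/def2-SVP to PBE0-D3(BJ)/def2-SVP//B3LYP-D3(BJ)/def2-SVP moves the barrier, counted from the separated molecules, by 0.5 kcal/mol, which counts as about the same. Its partner completes that pair: in electronic energy in the gas phase, the change from B3LYP-D3(BJ)/def2-SVP to PBE0-D3(BJ)/def2-TZVP//B3LYP-D3(BJ)/def2-SVP raises the barrier, counted from the separated molecules, by 4.8 kcal/mol. For the third pair, in electronic energy in the gas phase, the change from B3LYP-D3(BJ)/def2-SVP to ωB97X-D/def2-SVP//B3LYP-D3(BJ)/def2-SVP raises the barrier, counted from the separated molecules, by 3.5 kcal/mol. Finally, in electronic energy in the gas phase, the change from B3LYP-D3(BJ)/def2-SVP to ωB97X-D/6-311+G(d,p)//B3LYP-D3(BJ)/def2-SVP raises the barrier, counted from the separated molecules, by 6.5 kcal/mol.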